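Which bonds have to be made and broken to get from the left side to the right side of `O=[S@:9]1[CH2:3][CH:4]=[CH:7][C@@H:1](c2ccc(Br)cc2)[O:8]1>>O=[S:9]=[O:8].Brc1ccc(/[CH:1]=[CH:7]/[CH:4]=[CH2:3])cc1`?

As drawn, from left to right, this step is a retro-hetero-Diels-Alder loss of sulfur dioxide from a sultine to a diene. Two bonds have to break, C3-S9 and C1-O8, and no bond forms between atoms that were apart. Every other change is a change of order between atoms already joined, and there are four of those.

Let us read the reactant slowly. It is a six-membered ring, and going round it you meet S9, O8, C1, C7, C4 and C3. S9 is a stereocentre: besides its ring neighbours O8 and C3 it carries an oxo oxygen outside the ring. C3 is a methylene group between S9 and C4. C4 and C7 share the ring's carbon-carbon double bond, and each bears one hydrogen. C1 is the other stereocentre: it is bonded to O8 and C7, and it bears one hydrogen and a para-bromophenyl group.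

Now cut C3-S9 and C1-O8. The ring opens in two places and falls into two molecules, one built on sulfur and one a chain of four carbons. S9 keeps O8 and the oxo oxygen, and O8-S9 rises to a double bond, which makes sulfur dioxide. In the chain, C3-C4 rises to a double bond, C7-C1 rises to a double bond, and C4-C7 drops to a single bond. C3 is now a terminal methylene, and C1 bears its hydrogen and the aryl group, drawn trans to C4 across C7-C1. At the saddle point the reacting atoms C3, C4, C7, C1, O8 and S9 form a ring of six atoms, and its shape is endo.

Geometries from B3LYP-D3(BJ)/def2-SVP; on them electronic energies in the gas phase, barriers from the reactant at its lowest located minimum. Between B3LYP/def2-SVP and B3LYP-D3(BJ)/def2-SVP this step's barrier moves by +0.1 kcal/mol: from 16.3 kcal/mol to 16.4 kcal/mol. Of its class 78 steps are computed alike: for them that move has a median of -0.6 kcal/mol, and eight of ten lie between -2.1 kcal/mol and +0.3 kcal/mol: this step lies inside that span. What to allow for on a next step of this class computed alike: 1.5 kcal/mol around the barrier at B3LYP/def2-SVP with the class's median added, as in eight of ten or more of these steps. Held against this step: the sum, 15.7 kcal/mol, lies 0.7 kcal/mol from the barrier at B3LYP-D3(BJ)/def2-SVP, 16.4 kcal/mol: inside the allowance.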